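Read the groups on the reacting atoms off the drawing: `C/[N+:9]([CH2-:4])=[CH:6]\[C:3](C)=O.C[C:7]#[C:1]Br>>C[N:9]1[CH2:4][C:7](C)=[C:1](Br)[C@H:6]1[C:3](C)=O`. As drawn, from left to right, this step is a 1,3-dipolar cycloaddition of an azomethine ylide to an alkyne. In the ylide `[CH2-:4]/[N+:9](C)=[CH:6]/[C:3](C)=O`, the nitrogen N9 carries a formal positive charge and a methyl group, and it is joined to two carbons. One is C4, a methylene end with a formal negative charge. The other is C6, tied to N9 by a double bond; C6 has one hydrogen and an acetyl group, whose carbonyl carbon is C3. The alkyne `C[C:7]#[C:1]Br` has two different ends: C7 carries a methyl group and C1 carries a bromine. Two bonds form, C6-C1 and C4-C7. The uncharged product `C[C:3](=O)[C@@H:6]1[C:1](Br)=[C:7](C)[CH2:4][N:9]1C` has a new five-membered ring of N9, C4, C7, C1 and C6. In that ring C1 and C7 share a double bond, with the bromine on C1 and the methyl group on C7. N9 and C6 share a single bond, and C6 is a stereocentre bearing its hydrogen and the acetyl group. One level throughout, B3LYP-D3(BJ)/def2-SVP, gas phase, geometries and harmonic frequencies included; in this class two molecules meet at the saddle point; each barrier is taken from the separated molecules. No vibration is ever at rest; what all of them keep at absolute zero is the zero-point energy, and its change enters the barrier. For this step the calculation gives 2.8 kcal/mol in electronic energy and 3.7 kcal/mol with zero-point energy: its correction is +0.9 kcal/mol. Among 56 steps of this class the correction runs from +0.9 kcal/mol to +1.5 kcal/mol in four cases of five, with +1.2 kcal/mol as its median; the step told here lies at the lower end of that range. On a further step of the class add 1.2 kcal/mol to the electronic barrier and keep a margin of 0.3 kcal/mol: that held in at least four of five counted steps. Checked on this step itself: 4.0 kcal/mol from the rule, 3.7 kcal/mol from the calculation, a distance of 0.3 kcal/mol, inside the margin.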